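A: The forecaster could see the structures, the bonds that change, the level and the medium. It could see no number of the calculation, neither an energy nor a length.

B: Then start from what it could see. What is the step as drawn?

A: The step is `O=C[C:5]1=[CH:7][CH2:1][O:9][S@:3](=O)[CH2:2]1>>O=C[C:5]([CH:7]=[CH2:1])=[CH2:2].O=[S:3]=[O:9]`.

B: Read the ring for me.

A: The ring of `O=C[C:5]1=[CH:7][CH2:1][O:9][S@:3](=O)[CH2:2]1` has six atoms: C2, S3, O9, C1, C7 and C5. C5 carries the aldehyde group and is double-bonded to C7, and S3 carries an oxygen outside the ring.

B: Which bonds have to change on the way to `C=CC(=C)C=O` and `O=S=O`?

A: Two bonds break, C2-S3 and C1-O9. C2-C5 rises to a double bond, C7-C1 rises to a double bond, O9-S3 rises to a double bond and C5-C7 drops to a single bond.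

The step drawn here, read from left to right, is a retro-hetero-Diels-Alder loss of sulfur dioxide from a sultine to a diene.

B: What did the forecaster make of the barrier from that?

A: The forecaster reasoned that the aldehyde group would stabilise the developing diene somewhat, and that the barrier should therefore sit on the low side.

B: And the two breaking bonds?

A: The forecaster expected both to be clearly stretched, and it named a length for each. It reasoned that the new sulfur-oxygen double bond and the diene conjugation would develop only once both sides loosened.

B: What look did it give the transition state?

A: The forecaster assumed that the enthalpy change would stay small, and it concluded that the transition state should be central.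

B: Now the calculation. What does the saddle point look like?

A: The saddle point has a single imaginary frequency of 383i cm-1. Of the stretching of the two breaking bonds in the imaginary mode, C2-S3 makes up 25%, and of the stretching of the two breaking bonds in the imaginary mode, C1-O9 makes up 75%.

B: Take the carbon-sulfur bond along the path.

A: The optimised structures have C2-S3 at 1.85 Å at the reactant end of the path and C2-S3 at 2.33 Å at the transition state. For that distance, the forecast of 2.48 Å for C2-S3 came out 0.15 Å too long, which counts as a hit.

B: And the carbon-oxygen bond?

A: Here the path runs from C1-O9 at 1.42 Å at the reactant end of the path to C1-O9 at 2.00 Å at the transition state.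

The forecast of 2.08 Å for C1-O9 came out 0.08 Å too long, which counts as a hit.

B: What state are the bonds in at the saddle point?

A: Here by bond order is meant the Wiberg bond order in the IAO basis, by charge the IAO charge, at B3LYP-D3(BJ)/def2-SVP. The bond order of C2-S3 at the transition state, 0.39, and that of C1-O9, 0.37, are about the same. The carbon chain carries a bond order of 1.38 for C2-C5 at the transition state, a bond order of 1.43 for C7-C1 and a bond order of 1.37 for C5-C7. Between the ring oxygen and the sulfur stands a bond order of 1.14 for O9-S3.

B: How far along does that place the two breaking bonds?

A: C2-S3 has made 56% of its change in bond order, and C1-O9 has made 61% of its change in bond order. Then on average the two breaking bonds stand at 58% of their change in bond order. On the position of the saddle point, the blind forecast that the transition state would be central holds: the transition state is central. Along the path the bonds change in one stage.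

B: What about the charges on the atoms of the leaving unit?

A: The ring oxygen goes from O9 with a charge of -0.56 e at the reactant end of the path to O9 with a charge of -0.66 e at the transition state. The sulfur goes from S3 with a charge of 1.25 e at the reactant end of the path to S3 with a charge of 1.27 e at the transition state.

B: That leaves the energies.

A: For these, what follows is enthalpy at ωB97M-V/def2-TZVP on geometries from B3LYP-D3(BJ)/def2-SVP in the gas phase wherever nothing else is named, with each barrier counted from the reactant at its lowest located minimum. This step's numbers are for its exo transition state, which lies above the endo one. The whole step comes out with a 10.3 kcal/mol reaction energy in enthalpy between the separate, relaxed molecules of the two sides at ωB97M-V/def2-TZVP//B3LYP-D3(BJ)/def2-SVP in the gas phase. At this level, that is further uphill than the small enthalpy change the forecaster assumed.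

B: What does a continuum around the molecule do to the climb?

A: Going from the gas phase to the SMD (solvation model based on density) continuum model of acetonitrile at B3LYP-D3(BJ)/def2-SVP, in electronic energy, moves the barrier, counted from the reactant at its lowest located minimum, by 1.0 kcal/mol, which counts as about the same. Likewise, going from the gas phase to the SMD (solvation model based on density) continuum model of toluene at B3LYP-D3(BJ)/def2-SVP, in electronic energy, moves the barrier, counted from the reactant at its lowest located minimum, by 0.6 kcal/mol, which counts as about the same.

B: And the climb itself, across the methods?

A: On the geometries optimised at B3LYP-D3(BJ)/def2-SVP, the saddle point's and those of the minima on both sides, the barrier in enthalpy above the reactant at its lowest located minimum in the gas phase comes to 23.4 kcal/mol at B3LYP-D3(BJ)/def2-SVP, 22.3 kcal/mol at B3LYP-D3(BJ)/6-31G(d), 32.7 kcal/mol at M06-2X/6-31G(d), 29.5 kcal/mol at ωB97X-D/6-311+G(d,p) and 28.6 kcal/mol at ωB97M-V/def2-TZVP. The blind forecast of 27.0 kcal/mol for the barrier in enthalpy above the reactant at its lowest located minimum at ωB97M-V/def2-TZVP//B3LYP-D3(BJ)/def2-SVP in the gas phase came out 1.6 kcal/mol too low, which counts as a hit.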